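`C1C[N+:4]([O-:1])=[CH:7]C1.CO/[CH:8]=[CH:3]/C>>CO[C@H:8]1[O:1][N:4]2CCC[C@H:7]2[C@@H:3]1C`

`C1C[N+:4]([O-:1])=[CH:7]C1.C/[CH:3]=[CH:8]/C>>C[C@@H:3]1[C@H:7]2CCC[N:4]2[O:1][C@H:8]1C`

The two reactions shown share their class: either one, taken from left to right as drawn, is a 1,3-dipolar cycloaddition of a nitrone to an alkene.

The single change between the two structures is the group on C8 of the alkene: the methoxy member carries a methoxy group there, the methyl member a methyl group. On the left-hand side of each reaction stand two molecules. One is the same nitrone in both members, a five-membered ring holding N4 and C7, joined by a double bond, with O1 attached to N4; N4 bears a formal positive charge and O1 a formal negative one. The other is an open-chain alkene with a double bond between C3 and C8 and a methyl group on C3. On the right-hand side stands one bicyclic molecule with no formal charges. C7-C3 forms and O1-C8 forms; the atoms O1, N4, C7, C3 and C8 make up a new five-membered ring, fused to the nitrone's ring along N4-C7. C7-N4 drops to a single bond, and C3-C8 drops to a single bond. No pair of atoms bonded on the left-hand side stands unbonded on the right-hand side. The changed group sits directly on a reacting atom on both sides: on the left-hand side on the alkene carbon C8, on the right-hand side on that same C8, now bonded to O1 and C3.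

A reaction energy is, for both members, the difference between the separate, relaxed molecules of the two sides, left-hand side subtracted from right-hand side; neither the kind of energy nor the medium changes: each number is an electronic reaction energy in the gas phase; reactants and products keep the structures optimised at B3LYP-D3(BJ)/def2-SVP, at whichever level their energy is computed; lower means more negative or less positive, and a lower member is named only where the two differ by more than 1.0 kcal/mol. At B3LYP-D3(BJ)/def2-SVP, -32.9 kcal/mol is computed as the reaction energy of the methoxy member, -29.7 kcal/mol as that of the methyl member; the two differ by 3.2 kcal/mol, with the methoxy member the lower. The reaction energies at B3LYP-D3(BJ)/def2-TZVP are -25.3 kcal/mol (the methoxy member) and -22.8 kcal/mol (the methyl member); the methoxy member's reaction energy is the lower of the two, by 2.5 kcal/mol. The methyl member's reaction energy less the methoxy member's equals the energy of an exchange on paper, in which the methyl member's reaction runs forwards and the methoxy member's backwards. Between B3LYP-D3(BJ)/def2-SVP and B3LYP-D3(BJ)/def2-TZVP the shifts in reaction energy are +7.6 kcal/mol for the methoxy member, +6.9 kcal/mol for the methyl member; the difference was +3.2 kcal/mol and becomes +2.5 kcal/mol: a change of 0.7 kcal/mol. From 654 reactions of this class 542 pairs were formed and counted: by size, reaction energies shift by 7.4 kcal/mol in the median and differences change by 0.6 kcal/mol; eight in ten differences change by no more than 1.2 kcal/mol; of 389 pairs with a lower member at B3LYP-D3(BJ)/def2-SVP, that member is still the lower at B3LYP-D3(BJ)/def2-TZVP in 358, the other one in none, and the call is too close in 31; this pair is one of the pairs counted for the class. In the case of one more pair from this class, the difference at B3LYP-D3(BJ)/def2-SVP is kept as the estimate at B3LYP-D3(BJ)/def2-TZVP, with 1.2 kcal/mol either way covering eight cases out of ten; the lower member stays the lower in 358 of 389 pairs that can be ranked; one reaction energy alone shifts by 7.4 kcal/mol in the median, at least double the 0.6 kcal/mol of a difference; the 1.2 kcal/mol reflects how the differences scatter, not how accurate either level is. This pair: a change of 0.7 kcal/mol in the difference, within the 1.2 kcal/mol that covers eight pairs in ten; at B3LYP-D3(BJ)/def2-SVP as at B3LYP-D3(BJ)/def2-TZVP, the lower reaction energy belongs to the methoxy member.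

How often such an estimate holds was counted on some computed cases of the class; for further cases it may hold less often.

The reaction energies are better taken from ωB97M-V/def2-TZVP, which on the same geometries gives -37.6 kcal/mol for the methoxy member and -34.5 kcal/mol for the methyl member.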